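What can be said from the drawing alone? The step as drawn is `CC(C)/[C:8](=[C:4](\C)[O:5][C:3](C)=O)[C:9](C(F)(F)F)=[O:2]>>CC(C)/[C:8]([C:4](C)=[O:5])=[C:9](\C(F)(F)F)[O:2][C:3](C)=O`. C8 carries an isopropyl group. C4 carries a methyl group and O5, and O5 carries the acetyl group whose carbonyl carbon is C3. C9, bonded to C8, carries a trifluoromethyl group and the carbonyl oxygen O2. The step drawn here, read from left to right, is a 1,5-shift of an acyl group between the two oxygens of an enol ester of a 1,3-dicarbonyl compound. Reading across to the product, O2-C3 forms and O5-C3 breaks; C4-O5 rises to a double bond, O2-C9 drops to a single bond, C9-C8 rises to a double bond, and C8-C4 drops to a single bond.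

How high is the saddle point between these two structures? And which kind of energy, counted from which zero, is meant by that height? The convention comes first: barriers are counted from the reactant at its lowest located minimum; unless something else is named they are given in electronic energy, in the gas phase, at ωB97M-V/def2-TZVP//B3LYP-D3(BJ)/def2-SVP. Counted so, the calculation finds an 18.0 kcal/mol barrier in electronic energy above the reactant at its lowest located minimum at ωB97M-V/def2-TZVP//B3LYP-D3(BJ)/def2-SVP in the gas phase.

What does zero-point energy do to that figure? With it, the step has a 17.6 kcal/mol barrier in electronic energy with zero-point energy above the reactant at its lowest located minimum at ωB97M-V/def2-TZVP//B3LYP-D3(BJ)/def2-SVP in the gas phase. Going from electronic energy to electronic energy with zero-point energy at B3LYP-D3(BJ)/def2-SVP in the gas phase moves the barrier, counted from the reactant at its lowest located minimum, by 0.4 kcal/mol, which counts as about the same. The next kind is enthalpy, with a 17.0 kcal/mol barrier in enthalpy above the reactant at its lowest located minimum at ωB97M-V/def2-TZVP//B3LYP-D3(BJ)/def2-SVP in the gas phase. What of free energy? The harmonic treatment yields a 19.1 kcal/mol barrier in free energy (harmonic, 1 atm) above the reactant at its lowest located minimum at ωB97M-V/def2-TZVP//B3LYP-D3(BJ)/def2-SVP in the gas phase. Going from electronic energy to free energy (harmonic, 1 atm) at B3LYP-D3(BJ)/def2-SVP in the gas phase raises the barrier, counted from the reactant at its lowest located minimum, by 1.1 kcal/mol.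

How are the soft vibrations handled? The treatment of low modes after Grimme gives each vibration an entropy between that of a harmonic oscillator and that of a free rotor, closer to the rotor the softer the vibration, and it leaves zero-point energy and enthalpy harmonic. With this treatment the computed figure is an 18.4 kcal/mol barrier in free energy (low modes after Grimme, 1 atm) above the reactant at its lowest located minimum at ωB97M-V/def2-TZVP//B3LYP-D3(BJ)/def2-SVP in the gas phase. Going from electronic energy to free energy (low modes after Grimme, 1 atm) at B3LYP-D3(BJ)/def2-SVP in the gas phase moves the barrier, counted from the reactant at its lowest located minimum, by 0.4 kcal/mol, which counts as about the same.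

Does the standard state matter? The other standard state gives a 19.1 kcal/mol barrier in free energy (harmonic, 1 M) above the reactant at its lowest located minimum at ωB97M-V/def2-TZVP//B3LYP-D3(BJ)/def2-SVP in the gas phase. With the low modes after Grimme, that standard state gives an 18.4 kcal/mol barrier in free energy (low modes after Grimme, 1 M) above the reactant at its lowest located minimum at ωB97M-V/def2-TZVP//B3LYP-D3(BJ)/def2-SVP in the gas phase.

From where else can the count start? The minimum at the reactant end of the path is a starting point of its own, and from it the saddle point stands at a 16.3 kcal/mol barrier in electronic energy above the minimum at the reactant end of the path at ωB97M-V/def2-TZVP//B3LYP-D3(BJ)/def2-SVP in the gas phase.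

Where does the step lead? The step has a -0.4 kcal/mol reaction energy in electronic energy between the minima at the two ends of the path at B3LYP-D3(BJ)/def2-SVP in the gas phase. The step shows a -1.5 kcal/mol reaction energy in electronic energy between the minima at the two ends of the path at ωB97M-V/def2-TZVP//B3LYP-D3(BJ)/def2-SVP in the gas phase.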